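The question is what stands on each side of this step and which bonds change between its labelled atoms: `CC(=O)c1ccc(-[c:3]2[n:5][s:1][c:6](=O)[o:8]2)o1>>CC(=O)c1ccc([C:3]#[N+:5][S-:1])o1.O=[C:6]=[O:8]`. C3 carries a furan ring through the ring carbon next to the furan oxygen, the furan's other carbon next to that oxygen bears an acetyl group, and C6 carries an exocyclic carbonyl oxygen. The step drawn here, read from left to right, is a loss of carbon dioxide from a 1,3,4-oxathiazol-2-one to a nitrile sulfide. The reactant `CC(=O)c1ccc(-[c:3]2[n:5][s:1][c:6](=O)[o:8]2)o1` holds a five-membered ring of C3, N5, S1, C6 and O8, in which O8 links C3 to C6 and S1 links N5 to C6. Two bonds of that ring break: C3-O8 and S1-C6. No bond joins a pair of atoms that were apart in the reactant. One product, `CC(=O)c1ccc([C:3]#[N+:5][S-:1])o1`, is the nitrile sulfide: the chain of C3, N5 and S1 stands on the furan ring, with C3-N5 drawn as a triple bond, a formal positive charge on N5 and a formal negative charge on S1. The other product, `O=[C:6]=[O:8]`, is carbon dioxide, in which C6 bears O8 and the former carbonyl oxygen, with C6-O8 drawn as a double bond. The two levels differ in how the energy is computed, not in the structures: the geometries are those of B3LYP-D3(BJ)/def2-SVP; reaction energies are differences between the separate, relaxed molecules of the two sides; the comparison is of electronic energies in the gas phase. This step's reaction energy is 13.1 kcal/mol at B3LYP-D3(BJ)/def2-SVP and 22.3 kcal/mol at ωB97M-V/def2-TZVP, a shift of +9.2 kcal/mol. Among the 261 steps counted for this class, the median shift is +7.5 kcal/mol and eight of ten fall between +6.1 kcal/mol and +9.0 kcal/mol; this step, one of those counted, lies over that span. Given a further step of the class, add 7.5 kcal/mol to its reaction energy at B3LYP-D3(BJ)/def2-SVP to estimate the one at ωB97M-V/def2-TZVP, usually to within 1.5 kcal/mol, as far as that span reaches from the median; such a margin covers the move from one level to the other and says nothing of the error left at the second. This step by the rule: 13.1 kcal/mol plus 7.5 kcal/mol comes to 20.6 kcal/mol; the calculation at ωB97M-V/def2-TZVP has 22.3 kcal/mol; the two values lie 1.7 kcal/mol apart, outside the margin.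

How often such an estimate holds was counted on some computed cases of the class; for further cases it may hold less often.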